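What bonds must be made and broken in `CC(=O)[C:4]#[N+:8][N-:1]C.COB(OC)[C:7]#[CH:5]>>COB(OC)[c:7]1[n:1](C)[n:8][c:4](C(C)=O)[cH:5]1`, and what reaction energy does the step carry? As drawn, from left to right, this step is a 1,3-dipolar cycloaddition of a nitrile imine to an alkyne.

The two bonds to be made are C4-C5 and N1-C7, each joining an atom of one molecule to an atom of the other, and no pair of atoms bonded on the left parts company on the right. The left side holds two molecules. The nitrile imine `C[N-:1][N+:8]#[C:4]C(C)=O` carries an acetyl group on C4 and a methyl group on N1, with a formal positive charge on N8 and a formal negative charge on N1. The alkyne `[CH:5]#[C:7]B(OC)OC` is terminal: C5 bears a hydrogen and C7 bears the dimethoxyboryl group. The right side holds one molecule, the pyrazole `COB(OC)[c:7]1[cH:5][c:4](C(C)=O)[n:8][n:1]1C`, whose five-membered ring consists of C4, C5, C7, N1 and N8, and neither nitrogen carries a formal charge. C4-N8 and C5-C7, drawn triple on the left, are ring bonds here, and in one Kekulé drawing each is a double bond. The new bond N1-C7 links the methyl-bearing nitrogen to the boron-bearing carbon, and the new bond C4-C5 links the acetyl-bearing carbon to the ring carbon that bears hydrogen.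

In this class two molecules become one; a single level serves throughout, B3LYP-D3(BJ)/def2-SVP in the gas phase, for geometries and harmonic frequencies too; the two reaction energies told here are taken between the separate, relaxed molecules of the two sides, as the product side's energy less the reactant side's; free energies are for ideal gases at 298.15 K, each species at 1 atm. This step's reaction energy: -112.4 kcal/mol in electronic energy, -90.6 kcal/mol in free energy; the correction is +21.8 kcal/mol. Two molecules end as one, so free motion has turned into vibration: the entropy term alone comes to +17.2 kcal/mol; beside the entropy term stands +4.6 kcal/mol of zero-point energy and thermal enthalpy. Class aside, over 22,021 computed steps in which two molecules become one, none larger than 28 non-hydrogen atoms, the median of the corrections is +18.1 kcal/mol and four in five fall between +16.1 kcal/mol and +19.7 kcal/mol; without a class to go by, the estimate is the electronic reaction energy plus 18.1 kcal/mol, give or take 2.0 kcal/mol. The margin is too narrow for some kinds of joining, though, whose correction is only about 15 kcal/mol. In this one class 384 steps are counted: median correction +20.0 kcal/mol, four fifths of them between +18.5 kcal/mol and +21.5 kcal/mol; this step's own correction lies over that range. The reaction energy in free energy of a further step of this class is estimated by its electronic reaction energy plus 20.0 kcal/mol, the margin being 1.5 kcal/mol (how far that range reaches from its median); such a margin covers the correction alone and says nothing of how accurate either reaction energy is. For this step the coarser estimate is -94.3 kcal/mol, the computed value -90.6 kcal/mol: 3.7 kcal/mol away, outside the coarser rule's margin of 2.0 kcal/mol. By the class's median, -112.4 kcal/mol plus 20.0 kcal/mol, the estimate for this step is -92.4 kcal/mol: a gap of 1.8 kcal/mol to the computed -90.6 kcal/mol, outside the class's margin of 1.5 kcal/mol; on this step the class's rule is the closer of the two.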